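Let us begin with what the drawing shows. The reactant is `[H]/N=[C:4](\[O:3]C)[NH:6][C:9](=C)C`. C4 carries three heteroatoms: an imine nitrogen, the methoxy oxygen O3 and the nitrogen N6, which still has its hydrogen. N6 is also bonded to C9, and C9 is the inner carbon of an isopropenyl group, with a methyl group on one side and a terminal methylene on the other. The products are `C=[C:9](C)[O:3]C` and `N=[C:4]=[NH:6]`. So the methoxy group must leave C4 and arrive at C9: C9-O3 forms, while N6-C9 breaks and C4-O3 breaks. The reacting atoms O3, C4, N6 and C9 form a ring of four atoms at the transition state.

What would one say with only these drawings on the board? The forecaster reasoned that a four-centred transfer of an alkoxy group should be costly. It thought that the two nitrogens on C4 would help by pushing electron density toward C4 as the oxygen departs, and it expected this help to keep the cost down. The forecaster argued that the oxygen should attack C9 readily once loosened, so that C9-O3 would change before N6-C9. It expected the nitrogen-carbon cleavage to finish afterward, which would give the path two stages. The forecaster judged that the transition state should be late, since the bond reorganisation and the fragmentation would have to come a long way by then.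

Now we walk the path itself, and we need two conventions on the board. For the energies, unless something else is named, an energy here is an electronic energy at B3LYP-D3(BJ)/def2-SVP in the gas phase, and a barrier is counted from the minimum at the reactant end of the path. For the bonds, by bond order is meant the Wiberg bond order in the IAO basis, by charge the IAO charge.

We start at the reactant end of the stretch and look at the distance between O3 and C9 across the ring, and at the two bonds that are to go. In the calculation, at 1% of the stretch of the path in which the bonds change the electronic energy at B3LYP-D3(BJ)/def2-SVP in the gas phase is 14.5 kcal/mol above the minimum at the reactant end of the path, with C9-O3 at 2.31 Å (bond order 0.02), N6-C9 at 1.46 Å (0.98), C4-O3 at 1.37 Å (0.96).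

Next we move on to the top of the profile and look at the same three bonds. There, at 55% of that stretch the energy is 79.3 kcal/mol, with C9-O3 at 1.67 Å (bond order 0.59), N6-C9 at 1.95 Å (0.41), C4-O3 at 1.55 Å (0.67).

Where does the saddle point lie on this stretch? On its position, the blind forecast that the transition state would be late does not hold: judged by how far the bond changes have come, the transition state is central.

Do the bonds change one after the other? We ask where each change has its midpoint. The computed path shows that C9-O3 reaches half of its change at 51% of the stretch of the path in which the bonds change, and N6-C9 reaches half of its change at 49% of that stretch. Turning to the sequence: the blind forecast that C9-O3 would change before N6-C9 along the path stays open: the calculation does not settle it. The remaining bond is the one from O3 to C4, and at the saddle point the computed bond orders say that at the transition state, N6-C9 is further along than C4-O3.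

And the outline of the whole path? The blind forecast that the path would run in two stages does not hold: the path runs in one stage.

That leaves the height. The path's own top corresponds to a barrier of 79.3 kcal/mol in electronic energy above the minimum at the reactant end of the path at B3LYP-D3(BJ)/def2-SVP in the gas phase. A single-point energy on the same geometries yields a barrier of 78.7 kcal/mol in electronic energy above the minimum at the reactant end of the path at ωB97M-V/def2-TZVP//B3LYP-D3(BJ)/def2-SVP in the gas phase. As to the height, the blind forecast of 44.0 kcal/mol for the barrier in electronic energy above the minimum at the reactant end of the path at B3LYP-D3(BJ)/def2-SVP in the gas phase was 35.3 kcal/mol too low.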